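`C[C@@H:5]1[CH:8]=[C:2](F)[CH2:1][S:9]1(=O)=O>>C/[CH:5]=[CH:8]/[C:2](F)=[CH2:1].O=[S:9]=O`

`C[C@@H:5]1[CH:8]=[C:2](C(F)(F)F)[CH2:1][S:9]1(=O)=O>>C/[CH:5]=[CH:8]/[C:2](C(F)(F)F)=[CH2:1].O=[S:9]=O`

The two reactions drawn here belong to one class: read from left to right, each is a cheletropic loss of sulfur dioxide from a 3-sulfolene to a diene.

The fluoro member carries a fluorine atom on C2, and the trifluoromethyl member carries a trifluoromethyl group on that same atom; every other atom of the two structures is the same. Each reactant is a five-membered cyclic sulfone whose ring runs S9, C1, C2, C8, C5 and back to S9. S9 bears two oxygen atoms, C1 is a methylene carbon, C8 carries one hydrogen, and C5 is a stereocentre with one methyl group and one hydrogen. The ring double bond lies between C8 and C2. In both members two bonds break, C5-S9 and C1-S9, and these are the two bonds that hold sulfur in the ring. No new bond joins two atoms that were apart. C5-C8 rises to a double bond, C2-C1 rises to a double bond, and C8-C2 drops to a single bond. The varied group sits on C2, which belongs to neither broken bond; C2 is directly bonded to C1, an end of C1-S9. The products are sulfur dioxide, built on S9 with its two oxygen atoms, and an open-chain diene running C1, C2, C8, C5, with the methyl group on C5 and the varied group on C2.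

The numbers compared are electronic energies in the gas phase; a barrier means, for both members, the height above the reactant at its lowest located minimum; each structure is the one optimised at B3LYP-D3(BJ)/def2-SVP, whatever the level of its energy; which barrier is the lower is said only for gaps over 1.0 kcal/mol.

At B3LYP-D3(BJ)/def2-SVP the barrier is 18.2 kcal/mol for the fluoro member and 20.1 kcal/mol for the trifluoromethyl member; the fluoro member's is the lower by 1.9 kcal/mol.

The barriers at B3LYP-D3(BJ)/def2-TZVP are 22.2 kcal/mol for the fluoro member and 24.3 kcal/mol for the trifluoromethyl member; the fluoro member's is the lower by 2.1 kcal/mol.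

Going from B3LYP-D3(BJ)/def2-SVP to B3LYP-D3(BJ)/def2-TZVP, the barrier of the fluoro member moves by +4.0 kcal/mol, that of the trifluoromethyl member by +4.2 kcal/mol; taken as the trifluoromethyl member's barrier less the fluoro member's, the gap is +1.9 kcal/mol at B3LYP-D3(BJ)/def2-SVP and +2.1 kcal/mol at B3LYP-D3(BJ)/def2-TZVP, a move of 0.2 kcal/mol.

Across 438 counted pairs of 294 reactions in this class, barriers move by 4.9 kcal/mol in the median, gaps by 0.5 kcal/mol, each taken without its sign; in eight of ten pairs the gap moves by 1.2 kcal/mol at most; counted over the 266 pairs whose gap is called at B3LYP-D3(BJ)/def2-SVP: the same order at B3LYP-D3(BJ)/def2-TZVP in 223, the other order in none, too close to call in 43; this pair is among those counted.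

If a further pair of this class is in question, take the gap at B3LYP-D3(BJ)/def2-SVP as the estimate of the gap at B3LYP-D3(BJ)/def2-TZVP, usually to within 1.2 kcal/mol; against a gap's 0.5 kcal/mol, a barrier's own median move is 4.9 kcal/mol: twice as much or more; none of these numbers says how accurate either level is.

This pair's own move of the gap, 0.2 kcal/mol, lies within the 1.2 kcal/mol that covers eight cases of ten; the fluoro member has the lower barrier at B3LYP-D3(BJ)/def2-SVP and at B3LYP-D3(BJ)/def2-TZVP alike: the order holds.

How often such an estimate holds was counted on some computed cases of the class; for further cases it may hold less often.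

B3LYP-D3(BJ)/def2-TZVP puts the barriers too low: on the same geometries ωB97M-V/def2-TZVP gives 31.2 kcal/mol for the fluoro member and 33.3 kcal/mol for the trifluoromethyl member.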